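Start with what sits on the reacting atoms, as you read them off the drawing: `O=[C:5]1[C@@H:7]2[C:9](c3ccccc3)=[CH:1][C@H:4]([O:10]1)[CH:6]=[C:11]2Cl>>O=[C:5]=[O:10].Cl[c:11]1[cH:7][c:9](-c2ccccc2)[cH:1][cH:4][cH:6]1`. As drawn, from left to right, this step is a retro-Diels-Alder loss of carbon dioxide from the bicyclic adduct of a 2-pyrone and an alkyne. What does C7 carry? One hydrogen, the carbonyl carbon C5, and two ring neighbours: C9 with its phenyl group and C11 with its chlorine. And C4? One hydrogen, the ring oxygen O10, and the two ring neighbours C1 and C6, each with a hydrogen of its own. C7 and C4 are the two bridgeheads of the adduct. Three bridges of two atoms join them: C9 and C1, linked by a double bond; C11 and C6, linked by a double bond; and C5 and O10, where C5 also bears the carbonyl oxygen. Which bonds break? Two of them, C7-C5 and C4-O10, the two that tie the third bridge to the bridgeheads. That bridge leaves as carbon dioxide, and O10-C5 rises to a double bond. What remains? The four carbons of the other two bridges and the two bridgeheads form a ring of six carbons, and in the second product that ring is a benzene ring: a chlorobiphenyl, with C7 as the ring carbon between C9 and C11. In that ring C7-C9, C7-C11, C1-C4 and C4-C6, drawn single in the adduct, gain double-bond character, and C9-C1 and C11-C6, drawn double in the adduct, become ring bonds of the benzene. The geometries are those optimised in the gas phase, and a solvent model enters by single-point energies on them; the barriers told here are electronic energies, all at B3LYP-D3(BJ)/def2-SVP; every barrier is taken from the reactant at its lowest located minimum. For this step the calculation gives a barrier of 12.9 kcal/mol in the gas phase and of 12.1 kcal/mol in a conductor-like polarizable continuum model of acetonitrile: the change of medium shifts the barrier by -0.8 kcal/mol. Among the steps counted for the class, 367 in all, the shift of the barrier has -1.0 kcal/mol as its median and -1.8 kcal/mol to -0.2 kcal/mol as the span of eight in ten; this step, itself counted, lies within that span. When a further step of the class is taken up, the barrier in the gas phase less 1.0 kcal/mol serves as the estimate of the one in the conductor-like model of acetonitrile; that estimate has a margin of 0.8 kcal/mol, the span's greatest distance from the median; no error of a continuum model is in that margin, only the spread of the shift; the margin of this class is larger than half of its median shift (0.8 kcal/mol against 1.0 kcal/mol): in eight of ten counted steps the barrier shifts the same way, by -1.8 kcal/mol at one end and -0.2 kcal/mol at the other. Taking this step as the case, 12.9 kcal/mol less 1.0 kcal/mol is 11.9 kcal/mol; in the conductor-like model of acetonitrile the calculation finds 12.1 kcal/mol; the two lie 0.2 kcal/mol apart, inside the margin; without the 1.0 kcal/mol of the rule the gap is 0.8 kcal/mol.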